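The bonds to be made in `F[C:4](=[CH2:3])[CH:8]=[O:6].C1[CH:7]=[CH:5]1>>F[C:4]1=[CH:8][O:6][C@H:5]2C[C@H:7]2[CH2:3]1` are C3-C7 and O6-C5. The step drawn here, read from left to right, is a hetero-Diels-Alder reaction of a heterodiene with an alkene. The heterodiene `[CH2:3]=[C:4](F)[CH:8]=[O:6]` is an aldehyde: C8 bears one hydrogen and a double bond to O6, while C4 carries the fluorine and joins C8 to the methylene end C3. The alkene `[CH:5]1=[CH:7]C1` is cyclopropene, whose double bond C7-C5 has one hydrogen on each carbon, with a methylene group bonded to both. In the same step C3-C4 drops to a single bond, C8-O6 drops to a single bond, C7-C5 drops to a single bond and C4-C8 rises to a double bond. At the saddle point the reacting atoms form a ring of six atoms, in the endo shape. The product `F[C:4]1=[CH:8][O:6][C@H:5]2C[C@H:7]2[CH2:3]1` has a new six-membered ring that shares C5 and C7 with the three-membered ring; C5 now bears O6, and C7 now bears C3. Both barriers count from the separated molecules, at B3LYP-D3(BJ)/def2-SVP, with geometries and harmonic frequencies of that level, as ideal gases at 298.15 K and 1 atm each; in this class two molecules meet at the saddle point. A Gibbs free energy of activation adds to the electronic barrier the changes in zero-point energy, thermal enthalpy and, times minus the temperature, entropy. For this step the calculation gives 6.2 kcal/mol in electronic energy and 20.4 kcal/mol in free energy: its correction is +14.2 kcal/mol. By itself the entropy term is +13.6 kcal/mol: two molecules that moved freely are one unit at the saddle point, and that motion is now vibration. Over 153 counted steps of the class: a median correction of +14.6 kcal/mol, +13.8 kcal/mol to +15.5 kcal/mol for four in five; this step's correction lies inside that range. With 14.6 kcal/mol added, the electronic barrier met the barrier in free energy within 0.9 kcal/mol in at least four of five counted steps; the same serves for a further step of the class. Here: 6.2 kcal/mol plus 14.6 kcal/mol makes 20.8 kcal/mol, against 20.4 kcal/mol computed: 0.4 kcal/mol apart, inside the margin.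

How often such an estimate holds was counted on some computed cases of the class; for further cases it may hold less often.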